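`CO[C:4]([CH:6]=[CH2:8])=[CH2:5].C[N:2]=[O:1]>>CO[C:4]1=[CH:6][CH2:8][O:1][N:2](C)[CH2:5]1`

`CC(=O)O[C:4]([CH:6]=[CH2:8])=[CH2:5].C[N:2]=[O:1]>>CC(=O)O[C:4]1=[CH:6][CH2:8][O:1][N:2](C)[CH2:5]1`

The pair shown is made of two reactions of a single class: from left to right as drawn, a hetero-Diels-Alder reaction of a diene with a heterodienophile each time.

Same in both reactions: one molecule on the left-hand side has a methyl group on N2, and N2 is double-bonded to O1. The other has the chain C5, C4, C6, C8, drawn with double bonds at C5-C4 and C6-C8. These two separate molecules make up the left-hand side. The right-hand side is one molecule, with a six-membered ring of C5, N2, O1, C8, C6 and C4. That molecule has two bonds absent on the left-hand side: C5-N2 and C8-O1. No link between two atoms is gone altogether. C4-C6 rises to a double bond. C5-C4, C6-C8 and N2-O1 each drop to a single bond. The one group changed is the one on C4: the methoxy member carries a methoxy group there, the acetoxy member an acetoxy group. On both sides the group is attached to C4 through its oxygen, so it sits on an atom whose bonds change. C4 gets neither new bond itself. C5, next to it, carries the new bond to N2, and C8, two bonds away from C4, carries the new bond to O1.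

Lower means more negative or less positive, and a lower member is named only where the two differ by more than 1.0 kcal/mol; both reaction energies are defined alike: the difference between the separate, relaxed molecules of the two sides, with the left-hand side subtracted; in the solvent model no structure is relaxed again: reactants and products stand as optimised in the gas phase; neither the kind of energy nor the level changes: each number is an electronic reaction energy at B3LYP-D3(BJ)/def2-SVP.

In the gas phase the methoxy member shows a reaction energy of -36.5 kcal/mol, the acetoxy member one of -34.4 kcal/mol; the two differ by 2.1 kcal/mol, with the methoxy member the lower.

In a conductor-like polarizable continuum model of toluene, -35.6 kcal/mol is computed as the reaction energy of the methoxy member, -34.4 kcal/mol as that of the acetoxy member; the two differ by 1.2 kcal/mol, with the methoxy member the lower.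

On paper, the acetoxy member's reaction forwards and the methoxy member's backwards add up to an exchange, whose energy is the acetoxy member's reaction energy less the methoxy member's.

From the gas phase to the conductor-like model of toluene, +0.9 kcal/mol is the shift of the methoxy member's reaction energy and 0.0 kcal/mol that of the acetoxy member's; the difference reads +2.1 kcal/mol in the gas phase and +1.2 kcal/mol in the conductor-like model of toluene and so changes by 0.9 kcal/mol.

In this class, where 479 pairs of 470 reactions are counted, this change of medium shifts a reaction energy by 1.1 kcal/mol and the difference within a pair by 0.3 kcal/mol, median sizes; in eight pairs out of ten the difference changes by at most 0.7 kcal/mol; ranking is possible in the gas phase for 337 pairs: in the conductor-like model of toluene the ranking comes out the same in 324, opposite in none, too close to call in 13; that count includes this pair.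

If a further pair from the class is to be judged, estimate the difference in the conductor-like model of toluene by the one in the gas phase; eight times out of ten the two lie within 0.7 kcal/mol; in 324 of the 337 ranked pairs the lower member stays the same; single reaction energies are shifted at least twice as much, 1.1 kcal/mol against 0.3 kcal/mol in the median; the 0.7 kcal/mol reflects how the differences scatter, not how accurate the continuum model is.

This pair's own difference changes by 0.9 kcal/mol between the two settings, outside the rule's 0.7 kcal/mol; the methoxy member stays the lower member, in the gas phase and in the conductor-like model of toluene.

How often such an estimate holds was counted on some computed cases of the class; for further cases it may hold less often.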